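Across the step `N[C@H:7]([CH:5]=O)[CH:4](O)[OH:2]>>N/[CH:7]=[CH:4]\O.O=[CH:5][OH:2]`, how far apart do the barriers lie when one set of geometries is computed in two ways, does this step go with its class, and what is to be allowed for on a next step of that class? The class of this step gathers steps that start from one molecule, drawn from two public data sets and recomputed alike, in each of which, as here, a carbon-oxygen bond forms, a carbon-carbon bond breaks, a carbon-oxygen bond breaks and a carbon-carbon single bond becomes a double bond. The sorting looks at the changing bonds and at which of them share an atom, at nothing beyond in the molecule; the members hold up to 10 non-hydrogen atoms.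

The bond to be made is C5-O2, and the bonds to be broken are C7-C5 and C4-O2, while C4-C7 rises to a double bond. The reactant `N[C@H:7]([CH:5]=O)[CH:4](O)[OH:2]` is a chain of three carbons with C7 in the middle. C7 is a stereocentre bearing an amino group and one hydrogen. C5 is an aldehyde carbon with its carbonyl oxygen and one hydrogen. C4 bears one hydrogen and two hydroxyl groups, and O2 is the oxygen of one of these hydroxyl groups. At the saddle point, C4, O2, C5 and C7 form a ring of four atoms. The chain ends up as two molecules. In `N/[CH:7]=[CH:4]\O`, the new double bond joins C7, with its amino group and a hydrogen, to C4, with its remaining hydroxyl group and a hydrogen. In `O=[CH:5][OH:2]`, formic acid, C5 bears O2 as a hydroxyl group.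

Both barriers are electronic energies in the gas phase, counted from the minimum at the reactant end of the path, on geometries from B3LYP-D3(BJ)/def2-SVP. The barrier of this step: 44.8 kcal/mol at B3LYP/def2-SVP; 44.4 kcal/mol at B3LYP-D3(BJ)/def2-SVP; the move, -0.4 kcal/mol. The class's own record, 343 steps computed alike: a median move of -0.1 kcal/mol, eight of ten from -0.8 kcal/mol to +0.4 kcal/mol: this step lies inside that span. The class's median move is small, -0.1 kcal/mol, so it is the allowance that counts; what carries over to a next step computed alike is the barrier at B3LYP/def2-SVP plus the class's median, with an allowance of 0.7 kcal/mol, as an estimate of the barrier at B3LYP-D3(BJ)/def2-SVP: eight of ten or more of the counted steps lay inside. Left as it stands, this step's 44.8 kcal/mol at B3LYP/def2-SVP lies 0.4 kcal/mol from its barrier at B3LYP-D3(BJ)/def2-SVP; the sum with the median, 44.7 kcal/mol, is 0.3 kcal/mol off, within the allowance. This step is itself among the 343 steps counted.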